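Find the atoms of two bonds in this drawing, `CCC(=O)[N:6]=[S@@:9](C)[CH2:8][C:5](C)=[CH2:3]>>CCC(=O)[N:6]([CH2:3][C:5](C)=[CH2:8])[S:9]C`: C3-N6 forms and C8-S9 breaks. The step drawn here, read from left to right, is a [2,3] rearrangement of an allyl sulfilimine to an N-allyl sulfenamide. What else changes in the drawing? On the left, C3 is the methylene end of a double bond to C5, and C8 is the carbon attached to S9. On the right, C3-C5 and N6-S9 each drop to a single bond and C5-C8 rises to a double bond. C5 keeps its methyl group, S9 keeps its methyl group, and N6 keeps its propanoyl group.

Where were the structures found? The saddle point and the minima on both sides were optimised at B3LYP-D3(BJ)/def2-SVP, and each further level you meet here is a single point on those geometries. So what is open? How high is the barrier at that level, what is the reaction energy, and what does each further level give for this same saddle point?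

Unless the sentence names something else, read every energy as electronic energy at B3LYP-D3(BJ)/def2-SVP in the gas phase and every barrier as measured from the reactant at its lowest located minimum. For the step you have just read off the drawing, the calculation arrives at a 14.1 kcal/mol barrier above the reactant at its lowest located minimum, in electronic energy at B3LYP-D3(BJ)/def2-SVP in the gas phase. And the reaction energy? It stands at a -28.6 kcal/mol reaction energy between the reactant and the product, each at its lowest located minimum, in electronic energy at B3LYP-D3(BJ)/def2-SVP in the gas phase.

Now keep the geometries and take B3LYP/6-31G(d). What do you get for the barrier? The answer is a 16.2 kcal/mol barrier above the reactant at its lowest located minimum, in electronic energy at B3LYP/6-31G(d)//B3LYP-D3(BJ)/def2-SVP in the gas phase. For the step as a whole, you get a -26.1 kcal/mol reaction energy between the reactant and the product, each at its lowest located minimum, in electronic energy at B3LYP/6-31G(d)//B3LYP-D3(BJ)/def2-SVP in the gas phase. With B3LYP-D3(BJ)/def2-SVP as the reference, B3LYP/6-31G(d)//B3LYP-D3(BJ)/def2-SVP gives a barrier, counted from the reactant at its lowest located minimum, that is 2.1 kcal/mol higher, in electronic energy in the gas phase.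

Take PBE0-D3(BJ)/def2-SVP next. Its figure for the saddle point is a 17.7 kcal/mol barrier above the reactant at its lowest located minimum, in electronic energy at PBE0-D3(BJ)/def2-SVP//B3LYP-D3(BJ)/def2-SVP in the gas phase. The two ends of the step give a -28.8 kcal/mol reaction energy between the reactant and the product, each at its lowest located minimum, in electronic energy at PBE0-D3(BJ)/def2-SVP//B3LYP-D3(BJ)/def2-SVP in the gas phase. With B3LYP-D3(BJ)/def2-SVP as the reference, PBE0-D3(BJ)/def2-SVP//B3LYP-D3(BJ)/def2-SVP gives a barrier, counted from the reactant at its lowest located minimum, that is 3.6 kcal/mol higher, in electronic energy in the gas phase.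

The next two levels differ in basis set alone, so read them as a pair. The calculation with the first of them comes to a 20.0 kcal/mol barrier above the reactant at its lowest located minimum, in electronic energy at M06-2X/6-31G(d)//B3LYP-D3(BJ)/def2-SVP in the gas phase. Beside it stands a -29.3 kcal/mol reaction energy between the reactant and the product, each at its lowest located minimum, in electronic energy at M06-2X/6-31G(d)//B3LYP-D3(BJ)/def2-SVP in the gas phase. With B3LYP-D3(BJ)/def2-SVP as the reference, M06-2X/6-31G(d)//B3LYP-D3(BJ)/def2-SVP gives a barrier, counted from the reactant at its lowest located minimum, that is 5.9 kcal/mol higher, in electronic energy in the gas phase. What about the second of the pair? There you find a 20.2 kcal/mol barrier above the reactant at its lowest located minimum, in electronic energy at M06-2X/6-311+G(d,p)//B3LYP-D3(BJ)/def2-SVP in the gas phase. The step as a whole comes out as a -27.7 kcal/mol reaction energy between the reactant and the product, each at its lowest located minimum, in electronic energy at M06-2X/6-311+G(d,p)//B3LYP-D3(BJ)/def2-SVP in the gas phase. With B3LYP-D3(BJ)/def2-SVP as the reference, M06-2X/6-311+G(d,p)//B3LYP-D3(BJ)/def2-SVP gives a barrier, counted from the reactant at its lowest located minimum, that is 6.1 kcal/mol higher, in electronic energy in the gas phase.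

One level remains, ωB97X-D/def2-SVP. Its barrier is a 20.6 kcal/mol barrier above the reactant at its lowest located minimum, in electronic energy at ωB97X-D/def2-SVP//B3LYP-D3(BJ)/def2-SVP in the gas phase. Its figure for the whole step is a -31.4 kcal/mol reaction energy between the reactant and the product, each at its lowest located minimum, in electronic energy at ωB97X-D/def2-SVP//B3LYP-D3(BJ)/def2-SVP in the gas phase. With B3LYP-D3(BJ)/def2-SVP as the reference, ωB97X-D/def2-SVP//B3LYP-D3(BJ)/def2-SVP gives a barrier, counted from the reactant at its lowest located minimum, that is 6.5 kcal/mol higher, in electronic energy in the gas phase. Outside that comparison, ωB97M-V/def2-TZVP, which benchmarks usually find more accurate, gives this step a barrier of 24.7 kcal/mol and a reaction energy of -22.0 kcal/mol on the same geometries.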